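Come to the board with me and read the groups off the drawing: `C[C:9]#[N+:8][CH2-:7].C[C:1]#[C:6]c1cc(F)cc(F)c1>>C[C:9]1=[N:8][CH2:7][C:1](C)=[C:6]1c1cc(F)cc(F)c1`. Begin with the molecule on the left. C9 carries a methyl group and is tied to N8 by a triple bond. N8 bears the formal plus charge. Next to it stands C7, a methylene end with the formal minus charge. So you have a chain of C9, N8 and C7, and its two outer atoms are the ones that react. Now the molecule on the right. C1 carries a methyl group, and C6 carries a phenyl ring with two fluorine atoms on it. These two carbons are the ends of a triple bond.

As drawn, from left to right, this step is a 1,3-dipolar cycloaddition of a nitrile ylide to an alkyne.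

Now see what the drawing demands of you. Two bonds form: C9-C6 and C7-C1. Follow the atoms round and you go from C9 to C6, from C6 to C1, from C1 to C7, from C7 to N8 and from N8 back to C9, so a ring closes. The product, `C[C:9]1=[N:8][CH2:7][C:1](C)=[C:6]1c1cc(F)cc(F)c1`, has a five-membered ring. C6-C1 and C9-N8 are each drawn triple on the left of the arrow and double on the right. N8 and C7 carry no formal charge on the right. C9 and C1 keep their methyl groups, and C6 keeps its fluorinated phenyl ring.

From here on you walk along the path from the left of the arrow to the right, and you need two conventions for that walk. Barriers are counted from the complex of the two partners; unless something else is named they are given in electronic energy, in the gas phase, at B3LYP-D3(BJ)/def2-SVP. The bond orders are of Wiberg's kind, in the IAO basis and the charges are IAO charges.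

Keep your eye on C9-C6 and C7-C1: at 2% of the stretch of the path in which the bonds change the electronic energy at B3LYP-D3(BJ)/def2-SVP in the gas phase is 8.5 kcal/mol above the complex of the two partners, with C9-C6 at 2.71 Å (bond order 0.05), C7-C1 at 2.85 Å (0.06).

Where does the transition state lie? The transition state lies at 27% of the stretch of the path in which the bonds change.

How high is it? The calculation finds a barrier of 11.5 kcal/mol in electronic energy above the complex of the two partners at B3LYP-D3(BJ)/def2-SVP in the gas phase. Beside it stands a barrier of 12.7 kcal/mol in electronic energy above the complex of the two partners at ωB97M-V/def2-TZVP//B3LYP-D3(BJ)/def2-SVP in the gas phase.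

And how far have the two forming bonds come at that point? The two forming bonds have made 18% of their change in bond order at the transition state, on average: by that measure (under 40% early, over 60% late) it is early; where it lies on the way, in per cent of the stretch, is another measure.

The path runs in one stage. Go back now to C6 and C9, and to C1 and C7, and read the same two distances again: at 97% of the stretch of the path in which the bonds change the electronic energy at B3LYP-D3(BJ)/def2-SVP in the gas phase is 60.4 kcal/mol below the complex of the two partners, with C9-C6 at 1.67 Å (bond order 0.95), C7-C1 at 1.55 Å (0.98).

At 97% of that stretch the path is not yet at its end: the energy there lies 23.6 kcal/mol above the minimum at the product end of the path. The step has a reaction energy of -84.0 kcal/mol in electronic energy between the minima at the two ends of the path at B3LYP-D3(BJ)/def2-SVP in the gas phase.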